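Exam question: across four azides that add to one and the same nitroalkene, which quantity changes from member to member along with the height of the barrier?

The answer starts from the reaction as drawn for the phenylsulfonyl member, `O=S(=O)(c1ccccc1)[N:9]=[N+:2]=[N-:7].C/[CH:1]=[CH:3]\[N+](=O)[O-]>>C[C@H:1]1[N:7]=[N:2][N:9](S(=O)(=O)c2ccccc2)[C@H:3]1[N+](=O)[O-]`. The azide brings the chain N9, N2, N7, and the alkene brings the pair C3 and C1. Two bonds form, N9-C3 and N7-C1. At the transition state the reacting atoms form a ring of five atoms. The drawn product holds a ring of five atoms as well, running through C1, N7, N2, N9 and C3, and that ring has one double bond, between N2 and N7. N9-N2 drops to a single bond, and C3-C1 drops to a single bond. All four members share this drawing of the change, and they share the same alkene partner, `C/[CH:1]=[CH:3]\[N+](=O)[O-]`. In that partner C1 bears the methyl group and C3 bears the nitro group. Every drawn product therefore has N9 bonded to the carbon with the nitro group and N7 bonded to the carbon with the methyl group.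

What differs is the group on N9. In `[N-:7]=[N+:2]=[N:9]S(=O)(=O)c1ccccc1` that nitrogen is bonded to the sulfur of a sulfonyl group, and the sulfur carries two oxygens and a phenyl ring. In `Cc1ccc([N:9]=[N+:2]=[N-:7])cc1` and `COc1ccc([N:9]=[N+:2]=[N-:7])cc1` it is bonded to a carbon of a benzene ring, and the ring carbon opposite bears a methyl group in the first and a methoxy group in the second. In `C[Si](C)(C)[N:9]=[N+:2]=[N-:7]` it is bonded to a silicon atom with three methyl groups. Sorted by the atom bonded to N9, the series falls into three groups: sulfur for the phenylsulfonyl member, ring carbon for the 4-methylphenyl and 4-methoxyphenyl members, silicon for the trimethylsilyl member. The 4-methylphenyl and 4-methoxyphenyl members differ only on the ring, outside the reacting atoms. In all four the group stands directly on a reacting atom, the nitrogen that takes up the new bond to C3, while N2 and N7 carry no group in any of the azides.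

Four questions are then open. How high is each barrier? Does the reaction energy change along with it? Does the distance of the new bond at N9? Does the charge on that nitrogen?

The barriers come first, and they need a convention for the energies. What follows is electronic energy at ωB97M-V/def2-TZVP on geometries from B3LYP-D3(BJ)/def2-SVP in the gas phase, with each barrier counted from the separated molecules, wherever nothing else is named. In the calculation, in rising order of the barrier in electronic energy above the separated molecules at ωB97M-V/def2-TZVP//B3LYP-D3(BJ)/def2-SVP in the gas phase: the 4-methoxyphenyl member, 17.4 kcal/mol, and the 4-methylphenyl member, 18.1 kcal/mol, about the same; the trimethylsilyl member, 20.1 kcal/mol; the phenylsulfonyl member, 21.7 kcal/mol. The series covers a range of 4.3 kcal/mol between the lowest and the highest value of the barrier in electronic energy above the separated molecules at ωB97M-V/def2-TZVP//B3LYP-D3(BJ)/def2-SVP in the gas phase in the series.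

The reaction energy is the quantity to take up next. Here the drawn change is the same for all four, and only the group on N9 separates them. Computed for the four members, in rising order of the reaction energy in electronic energy between the separate, relaxed molecules of the two sides at ωB97M-V/def2-TZVP//B3LYP-D3(BJ)/def2-SVP in the gas phase: the 4-methoxyphenyl member, -33.8 kcal/mol, and the 4-methylphenyl member, -33.8 kcal/mol, about the same; the phenylsulfonyl member, -32.1 kcal/mol; the trimethylsilyl member, -30.2 kcal/mol. Does the reaction energy go along with the barrier here?

Among the four members, in four of the five pairs that differ in both, the lower barrier in electronic energy above the separated molecules at ωB97M-V/def2-TZVP//B3LYP-D3(BJ)/def2-SVP in the gas phase goes with the lower reaction energy between the separate, relaxed molecules of the two sides, in the other one with the higher.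

Now the transition states themselves, starting with the new bond at the nitrogen that bears the varied group. Across the optimised structures, in rising order of the length of N9-C3 at the transition state: the trimethylsilyl member, 2.08 Å, and the phenylsulfonyl member, 2.11 Å, about the same; the 4-methylphenyl member, 2.17 Å, and the 4-methoxyphenyl member, 2.19 Å, about the same. Does the N9-C3 distance at the transition state go along with the barrier here?

Among the four members, in every pair that differs in both, the lower barrier in electronic energy above the separated molecules at ωB97M-V/def2-TZVP//B3LYP-D3(BJ)/def2-SVP in the gas phase goes with the longer N9-C3 distance at the transition state; in one further pair the barrier differs though that distance does not.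

The other new bond is N7-C1. Across the same transition states, in rising order of the length of N7-C1 at the transition state: the 4-methoxyphenyl member, 1.97 Å, and the 4-methylphenyl member, 1.98 Å, and the trimethylsilyl member, 1.98 Å, about the same; the phenylsulfonyl member, 2.04 Å.

Which of the two new bonds has come further in each member, and where on the path does each transition state stand? For this part of the answer and for the charges, charges are IAO charges and bond orders are Wiberg bond orders in the IAO basis, at B3LYP-D3(BJ)/def2-SVP. The two members with a ring carbon on N9 can be taken as a pair: N7-C1 is further along than N9-C3 at the transition state of the 4-methylphenyl member, and at the transition state of the 4-methoxyphenyl member, N9-C3 is less advanced than N7-C1. For the two remaining members the distances themselves are the evidence: N9-C3 at the transition state of the trimethylsilyl member, 2.08 Å, is longer than N7-C1, 1.98 Å, and N7-C1 at the transition state of the phenylsulfonyl member, 2.04 Å, is shorter than N9-C3, 2.11 Å. As for the place on the path, the transition state of the 4-methylphenyl member is early, and the transition state of the 4-methoxyphenyl member is early. Among the members with sulfur and silicon on N9, the transition state of the phenylsulfonyl member is early, and the transition state of the trimethylsilyl member is central.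

The last quantity is charge, and the atom to begin with is the one that carries the varied group. At the four transition states, the calculation finds, in rising order of the charge on N9 at the transition state: the phenylsulfonyl member, -0.43 e; the trimethylsilyl member, -0.40 e; the 4-methoxyphenyl member, -0.16 e, and the 4-methylphenyl member, -0.16 e, about the same. Does the charge on N9 at the transition state go along with the barrier here?

Among the four members, in every pair that differs in both, the lower barrier in electronic energy above the separated molecules at ωB97M-V/def2-TZVP//B3LYP-D3(BJ)/def2-SVP in the gas phase goes with the less negative charge on N9 at the transition state.

The partner atoms in the ring come next. For the azide end that binds C1, in rising order of the charge on N7 at the transition state: the trimethylsilyl member, -0.20 e; the 4-methoxyphenyl member, -0.15 e, and the 4-methylphenyl member, -0.15 e, and the phenylsulfonyl member, -0.14 e, about the same. For the carbon that binds N9, in rising order of the charge on C3 at the transition state: the 4-methoxyphenyl member, -0.10 e, and the 4-methylphenyl member, -0.10 e, and the trimethylsilyl member, -0.09 e, about the same; the phenylsulfonyl member, -0.06 e. On C1, which bears the methyl group, the computed structures carry a charge of -0.10 e on C1 at the transition state of the phenylsulfonyl member and a charge of -0.10 e on C1 at the transition state of the trimethylsilyl member. That atom carries a charge of -0.09 e on C1 at the transition state of the 4-methylphenyl member and a charge of -0.09 e on C1 at the transition state of the 4-methoxyphenyl member.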